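Start with what is drawn. The reactant `N[C:9]1=[CH:4]O[CH2:1][CH2:2][NH:3]1` is a six-membered ring. C1 is a methylene group bonded to the ring oxygen on one side and to the methylene C2 on the other. C2 carries the ring nitrogen N3, which still has its hydrogen. N3 is attached to C9, and C9 also bears an amino group outside the ring. C9 is joined by a double bond to C4, and C4 is bonded to the same ring oxygen as C1.

In the product `N/[C:9]([C@@H:4]1O[CH2:1]1)=[NH+:3]/[CH2-:2]` the six-membered ring is gone. C1-C4 forms, so the oxygen, C1 and C4 now make a three-membered ring. C1-C2 breaks, and C2 is left as a terminal methylene drawn with a negative charge next to an N3 drawn with a positive charge. C9-C4 drops to a single bond, and C9-N3 rises to a double bond.

What would one expect from these drawings alone? The forecaster reasoned that a neutral conjugated ring would be traded for a small ring and separated charges with nothing around to soften them. It reasoned that the negative carbon would have only the neighbouring cationic nitrogen for support, so the barrier should be very high. The forecaster pictured C1 moving as a cation-like fragment through a bridged arrangement. It thought that the old bond would be largely gone before the new one took hold, because the double bond would have to be pushed out of conjugation. From this the forecaster expected a transition state lying late, near the product. It also expected a single continuous stage, with no resting place between the two bond changes.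

Now the path itself, from the reactant end. Two conventions come with it: what follows is electronic energy at B3LYP-D3(BJ)/def2-SVP in the gas phase wherever nothing else is named, with each barrier counted from the minimum at the reactant end of the path, and bond orders are Wiberg bond orders in the IAO basis.

The thing to watch is the position of C1 between its old partner C2 and its new partner C4. In the calculation, at 26% of the stretch of the path in which the bonds change the electronic energy at B3LYP-D3(BJ)/def2-SVP in the gas phase is 51.7 kcal/mol above the minimum at the reactant end of the path, with C1-C4 at 2.17 Å (bond order 0.06), C1-C2 at 2.16 Å (0.77).

Where is the top of the climb? The computed path answers that the transition state lies at 71% of the stretch of the path in which the bonds change. Just past that place, with C1 again the atom to look at, at 75% of the stretch of the path in which the bonds change the electronic energy at B3LYP-D3(BJ)/def2-SVP in the gas phase is 86.5 kcal/mol above the minimum at the reactant end of the path, with C1-C4 at 1.82 Å (bond order 0.58), C1-C2 at 2.59 Å (0.31).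

How high is the top? The path's own maximum corresponds to a barrier of 87.0 kcal/mol in electronic energy above the minimum at the reactant end of the path at B3LYP-D3(BJ)/def2-SVP in the gas phase. A single-point energy on the same geometries yields a barrier of 91.9 kcal/mol in electronic energy above the minimum at the reactant end of the path at ωB97M-V/def2-TZVP//B3LYP-D3(BJ)/def2-SVP in the gas phase.

That leaves the four verdicts. On the height, the blind forecast of 70.0 kcal/mol for the barrier in electronic energy above the minimum at the reactant end of the path at B3LYP-D3(BJ)/def2-SVP in the gas phase was 17.0 kcal/mol too low. The blind forecast that the transition state would be late does not hold: judged by how far the bond changes have come, the transition state is central. Turning to the sequence of the two bonds at C1: the forecast that C1-C2 would change before C1-C4 along the path has the numbers leaning in its favour: they put C1-C2 ahead, though not by enough on every measure for a firm call. As for the shape of the path, the forecast that the path would run in one stage holds: along the path the bonds change in one stage.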